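Student: In this allyl cyanate, how does the nitrogen end up on the carbon next to the phenyl ring, and where along the way does the energy peak?

Tutor: Let us begin at the reactant end of the path, with every bond still as drawn. The starting molecule is `c1ccc(/[CH:9]=[CH:5]/[CH2:2][O:1][C:8]#[N:7])cc1`. Read the chain from the cyanate end: N7 is triply bonded to C8, C8 is singly bonded to O1, O1 is attached to the methylene carbon C2, C2 is attached to C5, and C5 is doubly bonded to C9, the carbon that carries the phenyl ring. The product is `c1ccc([C@H:9]([N:7]=[C:8]=[O:1])[CH:5]=[CH2:2])cc1`. There N7 is attached to C9, and O1 has no link to C2 any more.

Setting the two drawings side by side gives the list of changes. N7-C9 forms. O1-C2 breaks. C8-O1 rises to a double bond, and C2-C5 rises to a double bond as well. N7-C8 drops to a double bond, and C5-C9 drops to a single bond. Count the atoms involved: O1, C2, C5, C9, N7 and C8. At the transition state these reacting atoms form a ring of six atoms.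

The drawings leave several things open. Do the breaking bond and the forming bond change together or one after the other? Where on the path is the transition state? How high is the barrier?

Two conventions are needed for the walk along the path. For the energies, the level is B3LYP-D3(BJ)/def2-SVP in the gas phase and the energies are given in electronic energy, unless something else is named; a barrier is counted from the minimum at the reactant end of the path. For the bonds, the bond orders are of Wiberg's kind, in the IAO basis and the charges are IAO charges.

Now look at the two ends of the chain, the nitrogen opposite C9 and the oxygen on its methylene carbon, near the start of the stretch. In the calculation, 3% into the stretch of the path in which the bonds change, the electronic energy at B3LYP-D3(BJ)/def2-SVP in the gas phase stands at 6.7 kcal/mol above the minimum at the reactant end of the path; N7-C9 is 2.77 Å long (bond order 0.03), O1-C2 is 1.60 Å long (0.73).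

The next place to stop is the top of the energy profile, and the same two bonds are the ones to watch there. How long is each, and what bond order does each carry? At the saddle point, 31% into that stretch the energy stands at 13.0 kcal/mol; N7-C9 is 2.52 Å long (bond order 0.15), O1-C2 is 2.10 Å long (0.29).

You also asked where the energy peaks. On this path, the transition state lies at 31% of the stretch of the path in which the bonds change.

The height of the climb comes out as a barrier of 13.0 kcal/mol in electronic energy above the minimum at the reactant end of the path at B3LYP-D3(BJ)/def2-SVP in the gas phase. A second energy evaluation on the same geometries yields a barrier of 18.0 kcal/mol in electronic energy above the minimum at the reactant end of the path at ωB97M-V/def2-TZVP//B3LYP-D3(BJ)/def2-SVP in the gas phase.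

One question is left, the one about sequence. Following the bond orders from the reactant end to the product end, the calculation finds that along the path O1-C2 changes before N7-C9.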